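How far along its path does the saddle point of this step lie, and does the step stand with its class?

The reaction as drawn is `CCC(=O)c1cc[n:8][c:7]([N:9]=[N+:1]=[N-:6])c1>>CCC(=O)c1cc[n:8]2[c:7](c1)[n:9][n:1][n:6]2`. On the left, C7 is a carbon of a pyridine ring and bears the azide chain, attached through N9, with N1 in the middle of the chain and N6 at its free end. Next to C7 stand the ring nitrogen N8 on one side and a ring carbon carrying a hydrogen on the other. N8 has two neighbours, C7 and a second ring carbon carrying a hydrogen, and it bears no substituent of its own. In the azide chain N1 carries a formal positive charge and N6 a formal negative charge. The one further substituent of the molecule is a propanoyl group, an ethyl ketone joined through its carbonyl carbon to the ring carbon that lies two bonds from C7 and three bonds from N8.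

The step drawn here, read from left to right, is an azide-tetrazole ring closure.

The account of the step is short. One bond forms, N8-N6, between the ring nitrogen and the free end of the azide chain, and this new bond closes a ring. No bond breaks as drawn. The chain stays attached at C7 and its three nitrogens stay connected in the same sequence, now bound at both ends. N6 goes from one neighbour to two, and N8 goes from two neighbours to three. The formal charges on N1 and N6 are absent from the drawn product, which carries no formal charge at any atom.

The drawn product is bicyclic. A five-membered ring of four nitrogens and one carbon shares an edge with a six-membered ring of five carbons and one nitrogen. The two atoms of that shared edge are N8 and C7. The propanoyl group stays on the same ring carbon on both sides of the arrow, and its bonds are the same in both structures.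

A bond's progress is the share made of its change in Wiberg bond order from end to end of the path; the energies, electronic, in the gas phase, at B3LYP-D3(BJ)/def2-SVP, count from the minimum at the reactant end of the path. The step has a barrier of 20.6 kcal/mol and a reaction energy of +0.4 kcal/mol. The saddle point has N8-N6 at 1.98 Å (bond order 0.45). 36%: so far the forming bond has come at the saddle point; over 382 steps of the class, computed alike, the median is 36%, and the middle eight tenths run from 23% to 39%: this step lies inside that span. These steps split at their median reaction energy, +0.9 kcal/mol: the half with the lower reaction energies has its saddle points at a median of 25%, the other half at 38%: in this class the bonds have come less far at the saddle points of the steps with the lower reaction energies; this step is of the half with the lower reaction energies. From class to class: of the 87 classes computed alike, the third whose median reaction energies are the most downhill (-107.9 kcal/mol to -31.5 kcal/mol) has its classes' saddle points at a median of 27%, the middle third 39%, the third at the uphill end (-9.5 kcal/mol to +39.7 kcal/mol) 51%; this step's class, at +0.9 kcal/mol, is of the last third; for related steps textbooks know this direction, the more downhill the earlier the saddle point, as the Hammond postulate. B3LYP-D3(BJ)/def2-SVP puts this step's reaction energy too high: on the same geometries ωB97M-V/def2-TZVP gives -5.1 kcal/mol. In electronic energy the step is therefore downhill, not uphill. At ωB97M-V/def2-TZVP the median reaction energy for this step's class would be about -5 kcal/mol in place of +0.9 kcal/mol, so over half of the steps counted for it are downhill, not uphill.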